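What strikes the eye at once in `Clc1ccc([C:4]#[N+:9][S-:5])cc1.CC[C:2]#[CH:8]>>CC[c:2]1[s:5][n:9][c:4](-c2ccc(Cl)cc2)[cH:8]1` is a chain of three atoms on one side and a terminal triple bond on the other. The step drawn here, read from left to right, is a 1,3-dipolar cycloaddition of a nitrile sulfide to an alkyne. Partner A is `[S-:5][N+:9]#[C:4]c1ccc(Cl)cc1`, which bears C4, S5 and N9, and partner B is `[CH:8]#[C:2]CC`, which bears C2 and C8.

In partner A, C4 carries a para-chlorophenyl group and is drawn with a triple bond to N9, which bears a formal positive charge, while S5 at the end of the chain bears a formal negative charge. In partner B, C8 is the terminal carbon with its hydrogen, and C2 carries the ethyl group. Two bonds form, C4-C8 and S5-C2. The drawn product is a five-membered ring in which sulfur and nitrogen are neighbours, with the para-chlorophenyl group and the ethyl group as its two substituents.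

The forecaster pictured partner A as a linear dipole. It reasoned that this dipole should be reactive, with a small frontier orbital gap toward a simple alkyne. It judged an unactivated terminal alkyne to be a moderate partner. The forecaster inferred from these two judgements a barrier counted from the prereactive complex. For the geometry it expected C4-C8 to be the shorter of the two forming bonds at the transition state. It expected S5-C2 to be clearly longer because sulfur is the larger atom. The forecaster concluded that the transition state should come early. Both partners should still be nearly linear there, and they should only be beginning to bend.

The calculation now takes over, beginning with the course of the path. The path runs in one stage. The optimised structure of the transition state has C4-C8 measuring 2.26 Å at the transition state. The forecast of 2.22 Å for C4-C8 was 0.04 Å too short, which counts as a hit. The other forming bond shows S5-C2 measuring 2.82 Å. The forecast of 2.60 Å for S5-C2 was 0.22 Å too short. Turning to the finished ring, the calculation has C4-C8 measuring 1.44 Å at the product end of the path and S5-C2 measuring 1.74 Å.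

The electronic description of the saddle point needs its terms defined, and in what comes next, charges are IAO charges and bond orders are Wiberg bond orders in the IAO basis, at B3LYP-D3(BJ)/def2-SVP. The two forming bonds stand at a bond order of 0.25 for C4-C8 at the transition state and a bond order of 0.20 for S5-C2. In the two triple bonds of the partners the calculation has a bond order of 2.15 for C4-N9 and a bond order of 2.62 for C8-C2. C4-C8 has made 20% of its change in bond order, and S5-C2 has made 17% of its change in bond order. The two forming bonds have made 18% of their change in bond order on average. The same structure carries a synchronicity of 0.91 at the transition state. On the position of the transition state along the path, the blind forecast that the transition state would be early holds: the transition state is early.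

The sulfur end of the chain can be followed by its charge: S5 has a charge of -0.10 e on S5 at the reactant end of the path and a charge of 0.01 e on S5 at the transition state. Across the two molecules the saddle point holds a net charge of 0.01 e on partner A at the transition state and a net charge of -0.01 e on partner B at the transition state.

Energies enter here, and barriers are counted from the complex of the two partners; unless something else is named they are given in electronic energy, in the gas phase, at ωB97M-V/def2-TZVP//B3LYP-D3(BJ)/def2-SVP. On the cost of reaching the saddle-point geometry, the electronic distortion energy of partner A at B3LYP-D3(BJ)/def2-SVP in the gas phase, 13.2 kcal/mol, is larger than that of partner B, 7.1 kcal/mol. Set against this cost stands an electronic interaction energy of -13.2 kcal/mol between the two distorted partners at the transition state at B3LYP-D3(BJ)/def2-SVP in the gas phase. The step as a whole ends with a reaction energy of -81.2 kcal/mol in electronic energy between the minima at the two ends of the path at ωB97M-V/def2-TZVP//B3LYP-D3(BJ)/def2-SVP in the gas phase. Counted from the separated molecules, the step has a barrier of 7.2 kcal/mol in electronic energy above the separated molecules at B3LYP-D3(BJ)/def2-SVP in the gas phase. The main figure of the step is a barrier of 16.7 kcal/mol in electronic energy above the complex of the two partners at ωB97M-V/def2-TZVP//B3LYP-D3(BJ)/def2-SVP in the gas phase. The blind forecast of 14.0 kcal/mol for the barrier in electronic energy above the complex of the two partners at ωB97M-V/def2-TZVP//B3LYP-D3(BJ)/def2-SVP in the gas phase was 2.7 kcal/mol too low.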